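Exam question: which bonds change in the step `Cl[Si:2]Cl.C[Si](C)(C)C[SiH3:7]>>C[Si](C)(C)C[SiH2:7][SiH:2](Cl)Cl`, how far has each come at the transition state, and how high is the barrier?

Si2-Si7 and Si2-H7 have to form, and Si7-H7 has to break. The step drawn here, read from left to right, is an insertion of a silylene into the Si-H bond of a hydrosilane. Partner A is `Cl[Si:2]Cl`, which bears Si2, and partner B is `C[Si](C)(C)C[SiH3:7]`, which bears H7 and Si7. Si2 carries two chlorine atoms and nothing else. Si7 carries H7, two further hydrogens and a methylene group, and that methylene group leads on to a silicon with three methyl groups. In the product, Si2 holds both chlorine atoms, the former H7 and Si7, while Si7 has kept its two further hydrogens and the methylene group. Does all this happen in a single event, or does an intermediate stand between the two sides? The path runs in one stage.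

What does the saddle point look like? The path starts with Si7-H7 at 1.51 Å at the reactant end of the path, and the saddle point shows Si2-Si7 at 2.39 Å and Si2-H7 at 1.67 Å and Si7-H7 at 1.81 Å at the transition state.

How far has each bond come? Charges are IAO charges and bond orders are Wiberg bond orders in the IAO basis, at B3LYP-D3(BJ)/def2-SVP. The bond order of Si2-Si7 at the transition state, 0.64, and that of Si2-H7, 0.63, are about the same, and Si2-H7 and Si7-H7 are about equally far along at the transition state. Where between reactant and product does the saddle point lie? On average the three forming and breaking bonds stand at 65% of their change in bond order at the transition state, and this is a late transition state.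

Which partner gives electrons? Among the frontier orbitals, the gap from the HOMO of partner A to the LUMO of partner B at B3LYP-D3(BJ)/def2-SVP, 8.3 eV, is larger than the gap from the HOMO of partner B to the LUMO of partner A at B3LYP-D3(BJ)/def2-SVP, 5.0 eV. Beside these gaps stand 0.48 e on Si2 at the reactant end of the path and 0.41 e on Si2 at the transition state.

How high is the barrier? What follows is electronic energy at ωB97M-V/def2-TZVP on geometries from B3LYP-D3(BJ)/def2-SVP in the gas phase, with each barrier counted from the separated molecules, wherever nothing else is named. The calculation gives a 14.4 kcal/mol barrier in electronic energy above the separated molecules at ωB97M-V/def2-TZVP//B3LYP-D3(BJ)/def2-SVP in the gas phase.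

What does it cost to bend each partner into shape? The electronic distortion energy of partner A at B3LYP-D3(BJ)/def2-SVP in the gas phase, 0.7 kcal/mol, is smaller than that of partner B, 29.7 kcal/mol. For the full balance of the saddle point, the 0.7 kcal/mol of electronic energy to distort partner A, the 29.7 kcal/mol of electronic energy to distort partner B and the electronic interaction energy of -17.7 kcal/mol between them add up to the barrier of 12.7 kcal/mol in electronic energy above the separated molecules at B3LYP-D3(BJ)/def2-SVP in the gas phase.

Where does the step end? In the calculation it ends with a reaction energy that comes to -33.1 kcal/mol in electronic energy between the separate, relaxed molecules of the two sides at ωB97M-V/def2-TZVP//B3LYP-D3(BJ)/def2-SVP in the gas phase.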